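`FC(F)C[C@@:6]1(F)[N:5]=[N:3]1`

The question is which bonds change in the step below and how high its barrier is. A fluorine atom and a methylene group sit on the reacting carbon C6 in `FC(F)C[C@@:6]1(F)[N:5]=[N:3]1>>FC(F)C[C:6]F.[N:5]#[N:3]`, and the methylene group is bonded in turn to a carbon bearing two fluorine atoms and one hydrogen. The step drawn here, read from left to right, is a loss of dinitrogen from a diazirine to a carbene. The reactant holds a three-membered ring made of C6, N5 and N3, in which N5 and N3 share a double bond and carry no substituent. Two bonds break, C6-N5 and C6-N3, and no ring remains in either product. N5 and N3 leave as dinitrogen, joined by a triple bond. C6 is the carbene carbon of the fluorinated product, with two bonds in place of the four it has in the reactant, and no formal charge stands on any atom of the step. The level is B3LYP-D3(BJ)/def2-SVP throughout, and the kind of energy is electronic; a solvent model enters by single points alone, on the geometries optimised in the gas phase; every barrier is taken from the reactant at its lowest located minimum. The barrier of this step is 36.4 kcal/mol in a conductor-like polarizable continuum model of acetonitrile, 37.2 kcal/mol in the SMD (solvation model based on density) continuum model of acetonitrile, a shift of +0.8 kcal/mol with the change of model. In the class as counted, 105 steps, the shifts centre on a median of +0.6 kcal/mol, with eight of ten inside +0.1 kcal/mol to +1.0 kcal/mol; this step is one of the counted; it lies within that span. With a further step of the class in view, add 0.6 kcal/mol to the value in the conductor-like model of acetonitrile, and the result estimates that step's barrier in the SMD model of acetonitrile, in most cases within 0.5 kcal/mol (so far does the span reach from its median); no error of a continuum model is in that margin, only the spread of the shift; more than half of the median shift is margin here (0.5 kcal/mol of 0.6 kcal/mol): the direction carries to a further step, the size much less so. On the present step 36.4 kcal/mol plus 0.6 kcal/mol comes out at 37.0 kcal/mol; in the SMD model of acetonitrile the calculation finds 37.2 kcal/mol; the gap, 0.2 kcal/mol, lies inside the margin; had nothing been added, 0.8 kcal/mol would lie between the two.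

How often such an estimate holds was counted on some computed cases of the class; for further cases it may hold less often.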